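Let us put the step on the board: `[CH:3]#[N+:2][NH-:5].C[C:6]#[C:7]c1ccco1>>C[c:6]1[nH:5][n:2][cH:3][c:7]1-c1ccco1`. We start with what sits on the reacting atoms. In the three-atom partner, C3 carries a single hydrogen, N2 in the middle carries the formal positive charge, and N5 carries a hydrogen and the formal negative charge. Across from them stands the alkyne, where C6 carries a methyl group and C7 carries a furyl ring. Two bonds must form, C3-C7 and N5-C6. The product has a new five-membered ring with both nitrogens side by side.

The step drawn here, read from left to right, is a 1,3-dipolar cycloaddition of a nitrile imine to an alkyne.

From the structures one would expect both new bonds to form in one step and the very reactive dipole to add readily. The forecaster reasoned that a disubstituted alkyne should need a somewhat taller climb than a bare alkyne, in the mistaken belief that the furyl ring would have to rotate into conjugation, when it is already conjugated with the alkyne however it is turned. The forecaster expected a negative reaction energy. It reasoned that two pi bonds would be traded for two sigma bonds, that the charge-separated dipole would be consumed and that a new aromatic ring would be gained. It thought the furyl and methyl groups would barely change this.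

So that we all read the board alike, energies are given in electronic energy at ωB97M-V/def2-TZVP//B3LYP-D3(BJ)/def2-SVP in the gas phase and a barrier is counted from the separated molecules, unless something else is named. The climb to the saddle point comes out as a barrier of 9.4 kcal/mol at ωB97M-V/def2-TZVP//B3LYP-D3(BJ)/def2-SVP in the gas phase, in electronic energy, above the separated molecules. Concerning this climb, the blind forecast of 12.0 kcal/mol for the barrier in electronic energy above the separated molecules at ωB97M-V/def2-TZVP//B3LYP-D3(BJ)/def2-SVP in the gas phase proved 2.6 kcal/mol too high.

Now we take the same saddle point through the kinds of energy, one at a time. Zero-point energy is the vibrational energy that a molecule keeps even in its lowest state. With it in the count we write a barrier of 10.6 kcal/mol at ωB97M-V/def2-TZVP//B3LYP-D3(BJ)/def2-SVP in the gas phase, in electronic energy with zero-point energy, above the separated molecules. Enthalpy is the next entry on our board, as a barrier of 9.9 kcal/mol at ωB97M-V/def2-TZVP//B3LYP-D3(BJ)/def2-SVP in the gas phase, in enthalpy, above the separated molecules. Then we turn to free energy, and the harmonic treatment gives a barrier of 23.1 kcal/mol at ωB97M-V/def2-TZVP//B3LYP-D3(BJ)/def2-SVP in the gas phase, in free energy (harmonic, 1 atm), above the separated molecules. The treatment of the low modes is our next choice, and it brings us to a barrier of 22.8 kcal/mol at ωB97M-V/def2-TZVP//B3LYP-D3(BJ)/def2-SVP in the gas phase, in free energy (low modes after Grimme, 1 atm), above the separated molecules. The standard state is the last choice on the board. The harmonic entry for it is a barrier of 21.2 kcal/mol at ωB97M-V/def2-TZVP//B3LYP-D3(BJ)/def2-SVP in the gas phase, in free energy (harmonic, 1 M), above the separated molecules. Beside it we write a barrier of 21.0 kcal/mol at ωB97M-V/def2-TZVP//B3LYP-D3(BJ)/def2-SVP in the gas phase, in free energy (low modes after Grimme, 1 M), above the separated molecules.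

Where does the step lead once the saddle point is passed? The path closes with a -105.5 kcal/mol reaction energy at ωB97M-V/def2-TZVP//B3LYP-D3(BJ)/def2-SVP in the gas phase, in electronic energy, between the minima at the two ends of the path. We also note a -100.7 kcal/mol reaction energy at B3LYP-D3(BJ)/def2-SVP in the gas phase, in electronic energy, between the minima at the two ends of the path. We then write down a -110.8 kcal/mol reaction energy at ωB97M-V/def2-TZVP//B3LYP-D3(BJ)/def2-SVP in the gas phase, in electronic energy, between the separate, relaxed molecules of the two sides. The blind forecast of -72.0 kcal/mol for the reaction energy in electronic energy between the separate, relaxed molecules of the two sides at ωB97M-V/def2-TZVP//B3LYP-D3(BJ)/def2-SVP in the gas phase proved 38.8 kcal/mol too high.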